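A: The bonds to make and to break carry their labels in `COC(OC)[C:5](=[CH2:1])[CH2:3][N:7]=[N+:9]=[N-:8]>>COC(OC)[C:5]([CH2:1][N:8]=[N+:9]=[N-:7])=[CH2:3]`: N8-C1 forms and N7-C3 breaks. C3-C5 rises to a double bond, and C5-C1 drops to a single bond. C5 keeps the carbon with the two methoxy groups on both sides of the arrow.
As drawn, from left to right, this step is a [3,3]-sigmatropic shift of an allylic azide (Winstein rearrangement).
The molecules on the two sides of this step are the same, though atoms have changed places: the step is degenerate.

B: The azide chain has moved from C3 to C1. How high is the saddle point on the way, and how far does that figure move with the kind of energy, the level and the medium?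

A: First the convention. Unless something else is named, barriers are counted from the reactant at its lowest located minimum and given in electronic energy, in the gas phase, at ωB97M-V/def2-TZVP//B3LYP-D3(BJ)/def2-SVP. On that footing, the calculation finds a barrier of 26.7 kcal/mol at ωB97M-V/def2-TZVP//B3LYP-D3(BJ)/def2-SVP in the gas phase, in electronic energy, above the reactant at its lowest located minimum.

B: Now go through the kinds of energy, one at a time. What comes with zero-point energy?

A: That count yields a barrier of 25.7 kcal/mol at ωB97M-V/def2-TZVP//B3LYP-D3(BJ)/def2-SVP in the gas phase, in electronic energy with zero-point energy, above the reactant at its lowest located minimum.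

B: And enthalpy?

A: Here we have a barrier of 25.2 kcal/mol at ωB97M-V/def2-TZVP//B3LYP-D3(BJ)/def2-SVP in the gas phase, in enthalpy, above the reactant at its lowest located minimum. Against the bare electronic figure, the barrier, counted from the reactant at its lowest located minimum, falls by 1.5 kcal/mol when enthalpy takes the place of electronic energy at B3LYP-D3(BJ)/def2-SVP in the gas phase.

B: What comes next?

A: The harmonic treatment gives a barrier of 26.8 kcal/mol at ωB97M-V/def2-TZVP//B3LYP-D3(BJ)/def2-SVP in the gas phase, in free energy (harmonic, 1 atm), above the reactant at its lowest located minimum. The barrier, counted from the reactant at its lowest located minimum, moves by 0.1 kcal/mol when free energy (harmonic, 1 atm) takes the place of electronic energy at B3LYP-D3(BJ)/def2-SVP in the gas phase: the two values count as about the same. The other standard state brings a barrier of 26.8 kcal/mol at ωB97M-V/def2-TZVP//B3LYP-D3(BJ)/def2-SVP in the gas phase, in free energy (harmonic, 1 M), above the reactant at its lowest located minimum.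

B: What does the treatment of low modes after Grimme do?

A: It places each vibration's entropy between that of a harmonic oscillator and that of a free rotor, the softer vibration standing nearer the rotor, while zero-point energy and enthalpy stay harmonic. With it, the saddle point stands at a barrier of 26.3 kcal/mol at ωB97M-V/def2-TZVP//B3LYP-D3(BJ)/def2-SVP in the gas phase, in free energy (low modes after Grimme, 1 atm), above the reactant at its lowest located minimum. The other standard state brings a barrier of 26.3 kcal/mol at ωB97M-V/def2-TZVP//B3LYP-D3(BJ)/def2-SVP in the gas phase, in free energy (low modes after Grimme, 1 M), above the reactant at its lowest located minimum.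

B: Keep the geometries and change the level. What then?

A: With the saddle point and the minima on both sides kept as optimised at B3LYP-D3(BJ)/def2-SVP, the barrier in electronic energy above the reactant at its lowest located minimum in the gas phase comes to 24.6 kcal/mol at B3LYP-D3(BJ)/def2-SVP, 27.1 kcal/mol at M06-2X/def2-TZVP, 27.5 kcal/mol at PBE0-D3(BJ)/def2-SVP, 28.7 kcal/mol at ωB97X-D/def2-TZVP and 26.7 kcal/mol at ωB97M-V/def2-TZVP.

B: And each against the level of the geometry?

A: Take them in turn. To begin with, in electronic energy in the gas phase, the change from B3LYP-D3(BJ)/def2-SVP to M06-2X/def2-TZVP//B3LYP-D3(BJ)/def2-SVP raises the barrier, counted from the reactant at its lowest located minimum, by 2.5 kcal/mol. Next, in electronic energy in the gas phase, the change from B3LYP-D3(BJ)/def2-SVP to PBE0-D3(BJ)/def2-SVP//B3LYP-D3(BJ)/def2-SVP raises the barrier, counted from the reactant at its lowest located minimum, by 2.9 kcal/mol. Then, in electronic energy in the gas phase, the change from B3LYP-D3(BJ)/def2-SVP to ωB97X-D/def2-TZVP//B3LYP-D3(BJ)/def2-SVP raises the barrier, counted from the reactant at its lowest located minimum, by 4.1 kcal/mol.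

B: What about a continuum around the molecule?

A: There are two models for each of two media. For the first medium, at B3LYP-D3(BJ)/def2-SVP, in electronic energy, a conductor-like polarizable continuum model of acetonitrile in place of the gas phase lowers the barrier, counted from the reactant at its lowest located minimum, by 1.3 kcal/mol. With the second model, at B3LYP-D3(BJ)/def2-SVP, in electronic energy, the SMD (solvation model based on density) continuum model of acetonitrile in place of the gas phase lowers the barrier, counted from the reactant at its lowest located minimum, by 1.8 kcal/mol. Turning to the other medium, at B3LYP-D3(BJ)/def2-SVP, in electronic energy, a conductor-like polarizable continuum model of toluene in place of the gas phase moves the barrier, counted from the reactant at its lowest located minimum, by 0.7 kcal/mol: the two values count as about the same. With its second model, at B3LYP-D3(BJ)/def2-SVP, in electronic energy, the SMD (solvation model based on density) continuum model of toluene in place of the gas phase moves the barrier, counted from the reactant at its lowest located minimum, by 1.0 kcal/mol: the two values count as about the same.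

B: Where does the step lead?

A: The path shows a reaction energy of -1.0 kcal/mol at B3LYP-D3(BJ)/def2-SVP in the gas phase, in electronic energy, between the minima at the two ends of the path. It also shows a reaction energy of -1.0 kcal/mol at ωB97M-V/def2-TZVP//B3LYP-D3(BJ)/def2-SVP in the gas phase, in electronic energy, between the minima at the two ends of the path.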